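`[RhH2+:3]<-1<-2(<-[P:5](C)(CCC[P:6]1(C)C)C)(<-[OH:4]C)<-[CH:1](C[N:7]([C@@H](c1ccc(OC)cc1)C)CCN1CCN(C)CC1)=[CH2:2]2`

Your organic partner is an allyl amine, and its end alkene, C1 and C2, sits side-on on Rh3. N7 at the far end of the allyl arm also carries a benzylic stereocentre, with a methyl group and a para-methoxyphenyl ring, and an ethylene chain that leads to a piperazine ring with a methyl group on its far nitrogen. Look at the step, a rhodium alkene complex going to a rhodium alkyl complex: `[RhH2+:3]<-1<-2(<-[P:5](C)(CCC[P:6]1(C)C)C)(<-[OH:4]C)<-[CH:1](C[N:7]([C@@H](c1ccc(OC)cc1)C)CCN1CCN(C)CC1)=[CH2:2]2>>[RhH+:3]<-1(<-[P:5](C)(CCC[P:6]1(C)C)C)([C@@H:1]([CH3:2])C[N:7](CCN1CCN(CC1)C)[C@H](C)c1ccc(OC)cc1)<-[OH:4]C`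

Arrows in the drawing mark ligand atoms that lend electrons to the metal, and arrows from neighbouring carbons stand together for one side-on hold. The neural network potential OrbMol v2 provided both energies and geometries. What else sits on the metal? At the start Rh3 holds bis(dimethylphosphino)propane and methanol. P5 and P6 share a chelate ring, H3 lies on Rh3 beside a second hydride, and H4 is the hydrogen on the methanol oxygen.

What happens? The step is a hydride shift from a cationic rhodium dihydride to the end carbon of a bound alkene. Which bonds change? C2-H3 forms, and Rh3-H3 and Rh3-C2 pass into an agostic contact. In the end drawing C1 carries Rh3, the methylene of the arm, a hydrogen and a new methyl group built from C2 and the former H3, and it is now a stereocentre.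

The drawing leaves questions open. Must the alkene turn before H3 can go? At the start the alkene is already lined up with the bond from Rh3 to H3. Does Rh3 lose all touch with the new methyl group? At the end H3 and C2 are held by Rh3 in an agostic contact that is not drawn. Does the amine arm keep in touch with the methanol along the way? The distance H4···N7 runs from 2.0 Å in the reactant form to 1.9 Å in the transition state and to 1.9 Å in the product form.

Now walk the path, starting with the moving hydrogen. Rh3-H3 moves from 1.57 Å through 1.61 Å at the saddle point to 1.80 Å. In the product form C2-H3 comes to 1.20 Å. The saddle-point length of C2-H3 is left out, as the method fixes it less well. Turn to the carbon it lands on. Rh3-C2 goes from 2.25 Å in the reactant form to 2.22 Å at the saddle and to 2.29 Å in the product form. The angle Rh3-H3-C2 reads about 90° in the transition state, against 72° in the reactant form and 98° in the product form. The drawing takes C1-C2 from a double bond to a single bond. C1-C2 measures 1.42 Å in the transition state, against 1.38 Å in the reactant form and 1.49 Å in the product form. Rh3-C1 goes from 2.17 Å at the saddle point to 2.08 Å in the product form. What of the chelate? Rh3-P5 goes from 2.26 Å in the reactant form to 2.30 Å in the transition state and to 2.35 Å in the product form. Rh3-P6 measures 2.31 Å at the saddle point, against 2.36 Å in the reactant form and 2.23 Å in the product form.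

What does all this cost? OrbMol v2 aims to copy ωB97M-V/def2-TZVPD; a small network taught at that level on like steps corrected the electronic energies. The complex is a singly charged cation, treated without a counterion. Counting starts at the starting minimum, in gas-phase electronic energy. From that start the step costs an activation barrier of 3.4 kcal/mol. The barrier belongs to a single initial conformer. And where does it end? The second minimum sits 1.3 kcal/mol below the first. That second minimum then faces a barrier that comes to 4.7 kcal/mol for the way back. Zero-point energy is left out of the electronic energies, while a hydrogen moves in this step. Just this step of the cycle was computed. Forms with the ligands rearranged were not computed.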